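`C[N:9](C)[C:3](=[O:7])/[C:6](N)=[N:1]\O`

Student: Which bonds change in this step, and how large is its barrier?

Tutor: The bond to be made is N9-N1 and the bond to be broken is N9-C3, as drawn in `C[N:9](C)[C:3](=[O:7])/[C:6](N)=[N:1]\O>>C[N:9](C)[N:1](O)[C:6](N)=[C:3]=[O:7]`. In this step, as in every member of its class, a nitrogen-nitrogen bond forms, a carbon-nitrogen bond breaks, a carbon-carbon single bond becomes a double bond and a carbon-nitrogen double bond becomes a single bond; the members are steps that start from one molecule, all from a public data set and recomputed here. The sorting looks at the changing bonds and at which of them share an atom, at nothing beyond in the molecule; the members hold up to 9 non-hydrogen atoms. Now to the molecule itself. The reactant holds a dimethylamide group and an oxime unit, joined through C3-C6. C3 carries the carbonyl oxygen O7, the amide nitrogen N9 with its two methyl groups, and C6. C6 carries an amino group and is double-bonded to N1, and N1 carries a hydroxyl group. N9 and N1 stand at the two ends of the chain N9, C3, C6, N1, and the reactant has no bond between them. As N9-C3 breaks and N9-N1 forms, C3-C6 rises to a double bond and C6-N1 drops to a single bond. At the saddle point N9, C3, C6 and N1 form a four-membered ring, and O7 lies outside it. The product is a ketene: C3 is double-bonded to both C6 and O7 and has two neighbours where the reactant gave it three. Its new nitrogen-nitrogen single bond gives N1 three neighbours, the hydroxyl oxygen, C6 and N9, and C6 now bears the amino group and N1. Both barriers count from the minimum at the reactant end of the path, at B3LYP-D3(BJ)/def2-SVP, with geometries and harmonic frequencies of that level, as an ideal gas at 298.15 K and 1 atm; in this class one molecule passes through the saddle point. A free energy of activation holds more than the electronic barrier: the changes in zero-point energy and thermal enthalpy, and the entropy change times minus the temperature. A correction of -1.4 kcal/mol leads from this step's barrier of 81.1 kcal/mol in electronic energy to 79.7 kcal/mol in free energy. Among 56 steps of this class the correction runs from -2.5 kcal/mol to -0.6 kcal/mol in four cases of five, with -1.5 kcal/mol as its median; the step told here lies inside that range. For a further step of the class: its electronic barrier less 1.5 kcal/mol, margin 1.0 kcal/mol: enough in at least four of five counted steps. Applied here the rule yields 79.6 kcal/mol, the calculation 79.7 kcal/mol; that leaves 0.1 kcal/mol, which is inside the margin.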